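`COC(=O)[C:1]1=[C:7](OC)[CH2:5][O:3][C:2](=O)[CH2:4]1`

C4-C2 and C5-O3 are the two bonds that have to break in `COC(=O)[C:1]1=[C:7](OC)[CH2:5][O:3][C:2](=O)[CH2:4]1>>COC(=O)[C:1]([C:7](OC)=[CH2:5])=[CH2:4].O=[C:2]=[O:3]`. What has to be made are three double bonds out of single bonds: C4-C1, C7-C5 and O3-C2 each rise to a double bond, and C1-C7 drops to a single bond. As drawn, from left to right, this step is a retro-hetero-Diels-Alder loss of carbon dioxide from a 3,6-dihydro-2-pyranone to a diene.

The reactant is a ring of six atoms. Its members, in order round the ring, are C1, C7, C5, O3, C2 and C4. The drawn double bond lies between C1 and C7. C1 carries the ester group, C7 carries the methoxy group, C5 and C4 are methylene carbons, and C2 is the ring carbonyl carbon, bonded to O3 and to an oxygen outside the ring. Cut the ring at C4-C2 and at C5-O3 and it comes apart into two pieces of structure. One is C2 with its two oxygens, which leaves as carbon dioxide. The other is a chain of four carbons, C4, C1, C7 and C5, with a methylene end on each side. In that chain the double bonds stand at C4-C1 and C7-C5, with C1-C7 as the single bond between them, and the ester and methoxy groups sit on the two inner carbons.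

Two bonds have to go, so the things to watch along the path are their lengths and their bond orders. The charges are IAO charges and the bond orders are of Wiberg's kind, in the IAO basis. Energies are given in electronic energy at B3LYP-D3(BJ)/def2-SVP in the gas phase, unless something else is named, and a barrier is counted from the minimum at the reactant end of the path. Where do C4-C2 and C5-O3 stand near the start of the stretch in which they change? 3% into the stretch of the path in which the bonds change, the electronic energy at B3LYP-D3(BJ)/def2-SVP in the gas phase stands at 16.2 kcal/mol above the minimum at the reactant end of the path; C4-C2 is 1.52 Å long (bond order 0.94), C5-O3 is 1.62 Å long (0.86).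

Next, set the two breaking bonds against each other. C5-O3 joins a methylene carbon to the ring oxygen, and C4-C2 joins a methylene carbon to the carbonyl carbon. Do they change together, or one after the other? Along the path C5-O3 changes before C4-C2. Stated as places on the path, C5-O3 reaches half of its change at 41% of the stretch of the path in which the bonds change, and C4-C2 reaches half of its change at 61% of that stretch. How many stages does the path have? Along the path the bonds change in one stage.

Now the top of the path. Where does the transition state lie? The transition state lies at 51% of the stretch of the path in which the bonds change, and judged by how far the bond changes have come, the transition state is central. How high does it stand? The step has to pass a barrier in electronic energy above the minimum at the reactant end of the path at B3LYP-D3(BJ)/def2-SVP in the gas phase that comes to 44.9 kcal/mol. Beside it, the calculation places a barrier in electronic energy above the minimum at the reactant end of the path at ωB97M-V/def2-TZVP//B3LYP-D3(BJ)/def2-SVP in the gas phase that comes to 51.0 kcal/mol.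

What does the molecule look like at that top? The two ring bonds are again the place to look, with C2 and its two oxygens as the part to keep in view. 51% into the stretch of the path in which the bonds change, the electronic energy at B3LYP-D3(BJ)/def2-SVP in the gas phase stands at 44.9 kcal/mol above the minimum at the reactant end of the path; C4-C2 is 1.74 Å long (bond order 0.64), C5-O3 is 2.17 Å long (0.30). At 51% of that stretch the path is not yet at its end: the energy there lies 51.1 kcal/mol above the minimum at the product end of the path. The step has a reaction energy in electronic energy between the minima at the two ends of the path at B3LYP-D3(BJ)/def2-SVP in the gas phase that comes to -6.2 kcal/mol.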